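`O(C[CH:4]=[CH2:3])c1[c:6]n(ccc1=O)CCNC(c1c(=O)oc2ccccc2c1)=O`

The bonds to reckon with are C4-C6 and C3-C4, in the step `O(C[CH:4]=[CH2:3])c1[c:6]n(ccc1=O)CCNC(c1c(=O)oc2ccccc2c1)=O>>O=c1c(cc2ccccc2o1)C(=O)NCCn1[c:6]2c(OC[C@@H:4]2[CH2:3])c(=O)cc1`. No bond is drawn as breaking: C4-C6 forms and C3-C4 becomes a single bond. Now the neighbours. C6 is the ring carbon with the open valence. On one side it is bonded to the ring nitrogen, which carries a two-carbon chain running to an amide. On the other side it is bonded to the ring carbon that holds the allyl ether oxygen. C4 is the inner alkene carbon, one methylene away from that oxygen, and C3 is the terminal methylene. In the product, the new ring runs through C6, C4, the methylene, the oxygen and the ring carbon bearing that oxygen, while C3 hangs off C4 as a methylene with the open valence. In kind, the step is a five-membered ring closure by an aryl radical onto an allyl group.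

As a bench chemist, I want two things from the transition state. How far apart are C4 and C6 there? And how long is C3-C4? The transition state has C4-C6 of length 2.33 Å at the saddle point, next to C3-C4 measuring 1.35 Å at the saddle point. For comparison, the reactant has C3-C4 at 1.32 Å at the path's start. The product has C3-C4 at 1.48 Å at the path's product end, and its new ring bond shows C4-C6 measuring 1.53 Å in the path's last minimum.

That leaves the energy questions: how high does the barrier lie, and where does the step finish? OrbMol v2 (a neural network potential) provided energies and coordinates. For the energies, gas-phase free energy (298 K, 1 atm, Grimme's treatment of low modes) is meant, measured from the starting minimum. This step has a 2.9 kcal/mol barrier. Its overall balance is a -28.9 kcal/mol reaction energy, from the first minimum to the last. The path was followed from one starting conformer. The potential was trained to match ωB97M-V/def2-TZVPD.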